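`[N-:4]=[N+:7]=[O:1].CCC[C:5]1=[CH:8]CCCC1>>CCC[C@:5]12CCCC[C@H:8]1[N:4]=[N:7][O:1]2` and `[N-:4]=[N+:7]=[O:1].CCOC(=O)[C:5]1=[CH:8]CCCC1>>CCOC(=O)[C@@:5]12CCCC[C@@H:8]1[N:4]=[N:7][O:1]2`.

One class holds both reactions shown: taken from left to right as drawn, either one is a 1,3-dipolar cycloaddition of nitrous oxide to an alkene.

Both reactions have nitrous oxide on the left-hand side: three atoms in a row, N4 bonded to N7 and N7 bonded to O1, with a formal negative charge on N4 and a formal positive charge on N7. Beside it stands a six-membered carbon ring with a double bond between C5 and C8. C8 carries a hydrogen, and C5 carries the group that varies. The right-hand side of each reaction is one molecule with two rings that share C5 and C8: the six-membered carbon ring and a new ring of five atoms, made up of O1, C5, C8, N4 and N7. The formal charges are gone there. Two bonds form, O1-C5 and N4-C8. C5-C8 drops to a single bond, and O1-N7 drops to a single bond. The one group that is changed sits directly on C5, an atom whose bonds change, on both sides of the reaction: a propyl group in the propyl member, and in the ethoxycarbonyl member an ethoxycarbonyl group, joined to C5 through its carbonyl carbon. On the left-hand side, C5 is one end of the double bond; on the right-hand side, it is bonded to O1 and carries no hydrogen.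

The same structures, optimised at B3LYP-D3(BJ)/def2-SVP, are used for both kinds of energy, and the harmonic frequencies come from that level; the reaction energies compared come from the single level B3LYP-D3(BJ)/def2-SVP, for the gas phase; for both members the reaction energy is taken between the separate, relaxed molecules of the two sides, right-hand side less left-hand side; which member has the lower, that is the more negative, reaction energy is said only for differences above 1.0 kcal/mol; a molecule's zero-point-corrected energy takes in, beside the electronic energy, the energy that its harmonic vibrations keep at absolute zero.

The propyl member's reaction energy in electronic energy amounts to -8.9 kcal/mol, the ethoxycarbonyl member's to -2.6 kcal/mol; the propyl member's reaction energy is the lower of the two, by 6.3 kcal/mol.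

The propyl member has a reaction energy of -5.8 kcal/mol in the zero-point-corrected energy, the ethoxycarbonyl member one of 0.2 kcal/mol: the propyl member is lower in reaction energy by 6.0 kcal/mol.

The difference, the ethoxycarbonyl member's reaction energy less the propyl member's, is what a formal exchange would cost or give: the ethoxycarbonyl member's reaction forwards together with the propyl member's backwards.

The shifts from electronic energy to the zero-point-corrected energy are +3.1 kcal/mol (the propyl member) and +2.8 kcal/mol (the ethoxycarbonyl member); the difference between the two changes by 0.3 kcal/mol, from +6.3 kcal/mol to +6.0 kcal/mol.

Within the class (242 counted pairs from 211 reactions), a reaction energy shifts by 3.2 kcal/mol in the median, a difference by 0.2 kcal/mol (sizes only); eight in ten differences change by 0.3 kcal/mol at most; for the 177 pairs that can be ranked in electronic energy, the ranking in the zero-point-corrected energy is the same in 172, reversed in none and too close to call in 5; this pair was itself counted for the class.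

Given a further pair from this class, take the difference as it stands in electronic energy and use that value in the zero-point-corrected energy: eight pairs out of ten stay within 0.3 kcal/mol; of the 177 ranked pairs the ranking survives in 172; single reaction energies are shifted at least twice as much, 3.2 kcal/mol against 0.2 kcal/mol in the median; whether the harmonic treatment is right in itself, these counts do not say.

This pair: a change of 0.3 kcal/mol in the difference, within the 0.3 kcal/mol that covers eight pairs in ten; the ranking is the same both times: the propyl member lies lower in electronic energy and in the zero-point-corrected energy.

How often such an estimate holds was counted on some computed cases of the class; for further cases it may hold less often.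

On the same geometries ωB97M-V/def2-TZVP gives electronic reaction energies of -13.5 kcal/mol for the propyl member and -7.9 kcal/mol for the ethoxycarbonyl member. With zero-point energy that makes -5.1 kcal/mol for the ethoxycarbonyl member, so the sign there depends on the level.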